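`CC(C)(C)O[C:5](=[CH2:6])[CH2:9][S@:8](C)=[O:7]`

I start with the ring: C5, C6, O7, S8 and C9, five atoms in all. Here is the step as drawn: `CC(C)(C)O[C:5](=[CH2:6])[CH2:9][S@:8](C)=[O:7]>>CC(C)(C)O[C:5]([CH2:6][O:7][S:8]C)=[CH2:9]`. The step drawn here, read from left to right, is a [2,3]-sigmatropic rearrangement of an allylic sulfoxide or selenoxide (the Mislow-Evans type).

Now I read the structures. On the left, C5 carries the oxygen of the tert-butoxy group, a double bond to C6 and a single bond to C9. C9 is joined to S8, and S8 carries a methyl group and O7. On the right, O7 is bonded to both C6 and S8, and C5 has a double bond to C9. So C6-O7 forms and C9-S8 breaks. C5-C9 rises to a double bond. C6-C5 drops to a single bond. S8-O7 drops to a single bond.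

That settles the bonds. Four questions stay open. How high is the saddle point? Where does the count start? What happens to the number on the same geometries with another method? What happens when a continuum surrounds the molecule?

I fix my terms now: the setting, unless another is named: electronic energy, ωB97M-V/def2-TZVP//B3LYP-D3(BJ)/def2-SVP, the gas phase, with a barrier measured from the reactant at its lowest located minimum. For this saddle point the calculation gives a barrier of 32.1 kcal/mol at ωB97M-V/def2-TZVP//B3LYP-D3(BJ)/def2-SVP in the gas phase, in electronic energy, above the reactant at its lowest located minimum.

Where else can the count start? The path has a minimum at its reactant end, and that minimum is a starting point of its own. I count again from there. The same saddle point now stands at a barrier of 28.7 kcal/mol at ωB97M-V/def2-TZVP//B3LYP-D3(BJ)/def2-SVP in the gas phase, in electronic energy, above the minimum at the reactant end of the path.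

Next I keep the structures and change the method. With the saddle point and the minima on both sides kept as optimised at B3LYP-D3(BJ)/def2-SVP, the barrier in electronic energy above the reactant at its lowest located minimum in the gas phase comes to 17.2 kcal/mol at B3LYP-D3(BJ)/def2-SVP, 20.7 kcal/mol at B3LYP/6-31G(d), 25.9 kcal/mol at M06-2X/6-311+G(d,p), 32.2 kcal/mol at ωB97X-D/def2-TZVP and 32.1 kcal/mol at ωB97M-V/def2-TZVP.

I want each gap against the method of the geometry, so I take them one at a time. With B3LYP-D3(BJ)/def2-SVP as the reference, B3LYP/6-31G(d)//B3LYP-D3(BJ)/def2-SVP gives a barrier, counted from the reactant at its lowest located minimum, that is 3.5 kcal/mol higher, in electronic energy in the gas phase. On to the second comparison. With B3LYP-D3(BJ)/def2-SVP as the reference, M06-2X/6-311+G(d,p)//B3LYP-D3(BJ)/def2-SVP gives a barrier, counted from the reactant at its lowest located minimum, that is 8.7 kcal/mol higher, in electronic energy in the gas phase. Now the third. With B3LYP-D3(BJ)/def2-SVP as the reference, ωB97X-D/def2-TZVP//B3LYP-D3(BJ)/def2-SVP gives a barrier, counted from the reactant at its lowest located minimum, that is 15.0 kcal/mol higher, in electronic energy in the gas phase.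

The continuum comes last. I have two solvents, each with two models. For the first solvent, at B3LYP-D3(BJ)/def2-SVP, in electronic energy, a conductor-like polarizable continuum model of acetonitrile in place of the gas phase raises the barrier, counted from the reactant at its lowest located minimum, by 3.0 kcal/mol, and at B3LYP-D3(BJ)/def2-SVP, in electronic energy, the SMD (solvation model based on density) continuum model of acetonitrile in place of the gas phase raises the barrier, counted from the reactant at its lowest located minimum, by 2.5 kcal/mol. I turn to the second solvent. Here, at B3LYP-D3(BJ)/def2-SVP, in electronic energy, a conductor-like polarizable continuum model of toluene in place of the gas phase raises the barrier, counted from the reactant at its lowest located minimum, by 1.6 kcal/mol, and at B3LYP-D3(BJ)/def2-SVP, in electronic energy, the SMD (solvation model based on density) continuum model of toluene in place of the gas phase raises the barrier, counted from the reactant at its lowest located minimum, by 1.1 kcal/mol.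

Where does the step lead? The calculation returns a -9.9 kcal/mol reaction energy at B3LYP-D3(BJ)/def2-SVP in the gas phase, in electronic energy, between the minima at the two ends of the path. It also returns a 0.3 kcal/mol reaction energy at ωB97M-V/def2-TZVP//B3LYP-D3(BJ)/def2-SVP in the gas phase, in electronic energy, between the minima at the two ends of the path.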